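`CC(=O)O[C:6]1=[CH:5][CH:8]=[CH:1][CH2:2][S:4]1`

Let us begin with the drawing. C6 carries the acetoxy group through its oxygen, and that same carbon is bonded to S4 and double-bonded to C5. Across the sulfur sits C2, a methylene carbon bonded to S4 and C1. The ring as drawn has six members, sulfur and five carbons. Here is the step:

`CC(=O)O[C:6]1=[CH:5][CH:8]=[CH:1][CH2:2][S:4]1>>CC(=O)O[C:6](/[CH:5]=[CH:8]\[CH:1]=[CH2:2])=[S:4]`

As drawn, from left to right, this step is a six-electron ring opening of a 2H-thiopyran, in which the bond from sulfur to the saturated ring carbon breaks, to an open-chain thiocarbonyl compound with a cis middle double bond.

We can trace the bookkeeping on the board. S4-C2 breaks. S4-C6 rises to a double bond, and C2-C1 rises to a double bond. C5-C6 drops to a single bond, C1-C8 drops to a single bond, and C8-C5 rises to a double bond.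

The saddle point and the minima on both sides are optimised at B3LYP-D3(BJ)/def2-SVP, in the gas phase, and every other level on our board is a single point on those geometries. So we have two questions. How high is this saddle point at each level? And how far does each value stand from the value at the geometry's own level?

We write one convention on the board: unless something else is named, barriers are counted from the reactant at its lowest located minimum and given in electronic energy, in the gas phase, at B3LYP-D3(BJ)/def2-SVP. We start with a barrier of 22.8 kcal/mol at B3LYP-D3(BJ)/def2-SVP in the gas phase, in electronic energy, above the reactant at its lowest located minimum.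

Now the single points. The first one we write down is a barrier of 23.3 kcal/mol at B3LYP/def2-SVP//B3LYP-D3(BJ)/def2-SVP in the gas phase, in electronic energy, above the reactant at its lowest located minimum. Beside it, with another basis set, stands a barrier of 22.7 kcal/mol at B3LYP/6-31G(d)//B3LYP-D3(BJ)/def2-SVP in the gas phase, in electronic energy, above the reactant at its lowest located minimum. With another functional on the def2-SVP basis we have a barrier of 27.2 kcal/mol at PBE0-D3(BJ)/def2-SVP//B3LYP-D3(BJ)/def2-SVP in the gas phase, in electronic energy, above the reactant at its lowest located minimum. The final entry in this column is a barrier of 27.7 kcal/mol at M06-2X/6-311+G(d,p)//B3LYP-D3(BJ)/def2-SVP in the gas phase, in electronic energy, above the reactant at its lowest located minimum.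

Next we turn to the two minima, in the same order of levels. Our starting entry here is a reaction energy of 8.7 kcal/mol at B3LYP-D3(BJ)/def2-SVP in the gas phase, in electronic energy, between the reactant and the product, each at its lowest located minimum. The second column continues with a reaction energy of 7.3 kcal/mol at B3LYP/def2-SVP//B3LYP-D3(BJ)/def2-SVP in the gas phase, in electronic energy, between the reactant and the product, each at its lowest located minimum. Under it we note a reaction energy of 6.9 kcal/mol at B3LYP/6-31G(d)//B3LYP-D3(BJ)/def2-SVP in the gas phase, in electronic energy, between the reactant and the product, each at its lowest located minimum. Then comes a reaction energy of 14.0 kcal/mol at PBE0-D3(BJ)/def2-SVP//B3LYP-D3(BJ)/def2-SVP in the gas phase, in electronic energy, between the reactant and the product, each at its lowest located minimum. The column closes with a reaction energy of 12.1 kcal/mol at M06-2X/6-311+G(d,p)//B3LYP-D3(BJ)/def2-SVP in the gas phase, in electronic energy, between the reactant and the product, each at its lowest located minimum.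

Now we set each barrier against the geometry's own level, one at a time. Taking the first pair, going from B3LYP-D3(BJ)/def2-SVP to B3LYP/def2-SVP//B3LYP-D3(BJ)/def2-SVP, in electronic energy in the gas phase, moves the barrier, counted from the reactant at its lowest located minimum, by 0.5 kcal/mol: the two values count as about the same. For the next pair, going from B3LYP-D3(BJ)/def2-SVP to B3LYP/6-31G(d)//B3LYP-D3(BJ)/def2-SVP, in electronic energy in the gas phase, moves the barrier, counted from the reactant at its lowest located minimum, by 0.1 kcal/mol: the two values count as about the same. On the third line of our comparison, going from B3LYP-D3(BJ)/def2-SVP to PBE0-D3(BJ)/def2-SVP//B3LYP-D3(BJ)/def2-SVP, in electronic energy in the gas phase, raises the barrier, counted from the reactant at its lowest located minimum, by 4.4 kcal/mol. And on the fourth, going from B3LYP-D3(BJ)/def2-SVP to M06-2X/6-311+G(d,p)//B3LYP-D3(BJ)/def2-SVP, in electronic energy in the gas phase, raises the barrier, counted from the reactant at its lowest located minimum, by 4.9 kcal/mol.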